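I start from the drawing: `COC(=O)[C:5]1=[C:8](OC(C)C)[CH2:9][S:6](=O)(=O)[CH2:7]1>>COC(=O)[C:5]([C:8](OC(C)C)=[CH2:9])=[CH2:7].O=[S:6]=O`. The forecaster thought first of the five-membered ring giving up sulfur dioxide in one motion. As drawn, from left to right, this step is a cheletropic loss of sulfur dioxide from a 3-sulfolene to a diene.

Now I read the ring for myself. It holds C5, C8, C9, S6 and C7. C5 and C8 share the double bond. C9 and C7 are the two methylene carbons, and each is joined to S6. S6 carries two oxygens. The ester group sits on C5. The isopropoxy group sits on C8. Neither group stands on a carbon that leaves sulfur. C9-S6 and C7-S6 break. C9-C8 rises to a double bond, and C5-C7 rises to a double bond too. C8-C5 drops to a single bond. I commit to that list and move on.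

Next I follow the forecast. The forecaster reasoned that two bonds to sulfur must stretch at once before the diene is in place. It concluded that the step should still need a climb. The forecaster thought that the ester and the isopropoxy group should both conjugate with the forming diene. That conjugation should pull the barrier down against the unsubstituted ring. The forecaster argued that an acceptor on C5 and a donor on C8 would make the transition state somewhat asynchronous. It pictured the departing sulfur dioxide taking partial negative charge from the carbon frame. The forecaster reasoned, probably mistakenly, that the alkoxy group on C8 could stabilize positive character at C9; by resonance it can do that at C7, but not at C9. On the forecaster's premise, C9-S6 should be the more advanced and longer bond, while C7-S6 should lag. Both bonds should be stretched past a normal carbon-sulfur single bond, yet they should stay short of broken. That would put the transition state near the middle of the path. The forecaster guessed a figure for the barrier and a length for each bond.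

Now the calculation. The optimised saddle point has a single imaginary frequency of 268i cm-1. The path has a single stage.

I want the height of the climb. The level is ωB97M-V/def2-TZVP//B3LYP-D3(BJ)/def2-SVP in the gas phase and the energies are given in free energy (harmonic, 1 atm), unless something else is named; a barrier is counted from the reactant at its lowest located minimum. The calculation gives a barrier in free energy (harmonic, 1 atm) above the reactant at its lowest located minimum at ωB97M-V/def2-TZVP//B3LYP-D3(BJ)/def2-SVP in the gas phase that comes to 31.6 kcal/mol. The blind forecast of 30.0 kcal/mol for the barrier in free energy (harmonic, 1 atm) above the reactant at its lowest located minimum at ωB97M-V/def2-TZVP//B3LYP-D3(BJ)/def2-SVP in the gas phase lies 1.6 kcal/mol under the calculated value and counts as a hit.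

I also want the two sides of the step. Between them stands a reaction energy of 1.3 kcal/mol in free energy (harmonic, 1 atm) between the separate, relaxed molecules of the two sides at ωB97M-V/def2-TZVP//B3LYP-D3(BJ)/def2-SVP in the gas phase.

The sulfur bonds come next. I begin with C9-S6 at 1.83 Å at the reactant end of the path and C7-S6 at 1.83 Å. At the saddle point I read C9-S6 at 2.09 Å at the transition state. The forecast of 2.48 Å for C9-S6 is 0.39 Å longer than the calculated value. The partner bond stands at C7-S6 at 2.45 Å. The forecast of 2.30 Å for C7-S6 is 0.15 Å shorter than the calculated value and counts as a hit.

I turn from distances to bond orders. The charges are IAO charges and the bond orders are of Wiberg's kind, in the IAO basis, at B3LYP-D3(BJ)/def2-SVP. The bond order of C7-S6 at the transition state, 0.28, is smaller than that of C9-S6, 0.49. The carbon frame carries C9-C8 with a bond order of 1.22 at the transition state, C5-C7 with a bond order of 1.42 and C8-C5 with a bond order of 1.31.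

I check the motion at the saddle point. Of the stretching of the two breaking bonds in the imaginary mode, C7-S6 makes up 63%.

Now I ask how far each sulfur bond has come. C9-S6 stands at 40% of its change in bond order at the transition state, and C7-S6 stands at 62% of its change in bond order. At the transition state, C9-S6 is less advanced than C7-S6. The forecast that C9-S6 would be the more advanced and longer bond does not hold. The two breaking bonds have made 51% of their change in bond order on average at the transition state. As for the place on the path, the blind forecast that the transition state would be central holds: the saddle point is central.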